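Notes to self on this pair, starting from the drawings. `C#[C:9][NH:3][C:7](=[O:8])O` and `C#[C:9][NH:3][CH:7]=[O:8]` both have an ethynyl group on N3, with C9 as the alkyne carbon bonded to N3. N3 is bonded to C7, and C7 carries the carbonyl oxygen O8. The one difference sits on C7: a hydroxy group in the first molecule, a hydrogen in the second.

What has to happen is the same in both. C9-O8 forms and N3-C9 breaks, while N3-C7 rises to a double bond and C7-O8 drops to a single bond. The reacting atoms form a ring of four atoms at the transition state. The varied group therefore stands directly on a ring atom, on C7 between N3 and O8.

The forecaster reasoned that C7 would carry a good deal of positive character at the saddle point. A hydroxy group on C7 should donate a lone pair into that centre and stabilize the transition state. A hydrogen would offer no such help. It reasoned that the nitrogen lone pair would compete with the hydroxy oxygen for the carbonyl in the reactant. That competition should leave the hydroxy reactant less stabilized relative to its transition state. The forecaster concluded that the hydroxy member would have the lower barrier, by a moderate but clear margin.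

What follows is electronic energy at ωB97M-V/def2-TZVP on geometries from B3LYP-D3(BJ)/def2-SVP in the gas phase wherever nothing else is named, with each barrier counted from the minimum at the reactant end of the path. The blind forecast that the hydroxy member would have the lower barrier does not hold: the barrier in electronic energy above the minimum at the reactant end of the path at ωB97M-V/def2-TZVP//B3LYP-D3(BJ)/def2-SVP in the gas phase for the hydrogen member, 66.0 kcal/mol, is lower than that for the hydroxy member, 73.2 kcal/mol. On the size of the gap, the blind forecast of 3.0 kcal/mol for the gap by which the hydroxy member would lie below the other, both barriers taken in electronic energy above the minimum at the reactant end of the path at ωB97M-V/def2-TZVP//B3LYP-D3(BJ)/def2-SVP in the gas phase, came out 10.2 kcal/mol too large. Going from the hydrogen to the hydroxy group on C7, the barrier in electronic energy above the minimum at the reactant end of the path at ωB97M-V/def2-TZVP//B3LYP-D3(BJ)/def2-SVP in the gas phase of the hydroxy member lies 7.2 kcal/mol above that of the hydrogen member.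

Now the two saddle points, one bond at a time. The bond orders are of Wiberg's kind, in the IAO basis, at B3LYP-D3(BJ)/def2-SVP. Start with the forming bond at O8, the oxygen on C7, and take the breaking bond beside it. The hydroxy member shows C9-O8 at 1.49 Å and N3-C9 at 1.67 Å at the transition state of the hydroxy member. The hydrogen member shows C9-O8 at 1.48 Å and N3-C9 at 1.72 Å at the transition state of the hydrogen member. Side by side, the two members are about the same in the C9-O8 distance, the mean share of their change in bond order that the two forming and breaking bonds have made and the synchronicity, all at the transition state.

Next, the breaking bond on its own: N3-C9 at the transition state of the hydrogen member, 1.72 Å, is longer than that bond at the transition state of the hydroxy member, 1.67 Å. Within each member, C9-O8 is further along than N3-C9 at the transition state of the hydroxy member, and C9-O8 is further along than N3-C9 at the transition state of the hydrogen member.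

At the product end of the path, the reaction energy in electronic energy between the minima at the two ends of the path at ωB97M-V/def2-TZVP//B3LYP-D3(BJ)/def2-SVP in the gas phase for the hydrogen member, 23.1 kcal/mol, is lower than that for the hydroxy member, 32.1 kcal/mol.

One last look, at the level that made the geometries. There the hydroxy molecule comes to a barrier for the hydroxy member of 74.8 kcal/mol in electronic energy above the minimum at the reactant end of the path at B3LYP-D3(BJ)/def2-SVP in the gas phase. Beside it stands a barrier for the hydrogen member of 68.1 kcal/mol in electronic energy above the minimum at the reactant end of the path at B3LYP-D3(BJ)/def2-SVP in the gas phase.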